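`Cl/[CH:8]=[CH:9]/[CH2:7][SiH3:2]>>Cl[C@@H:8]([SiH3:2])[CH:9]=[CH2:7]`

`FC(F)(F)c1ccc(/[CH:8]=[CH:9]/[CH2:7][SiH3:2])cc1>>FC(F)(F)c1ccc([C@@H:8]([CH:9]=[CH2:7])[SiH3:2])cc1`

Read from left to right, both reactions drawn here are of one class: each is a 1,3-silyl shift of an allylsilane.

One thing differs between the two structures: the group on C8. The chloro member has a chlorine atom there. The 4-(trifluoromethyl)phenyl member has a benzene ring, joined to C8 through one ring carbon, with the trifluoromethyl group on the ring carbon para to that one. Everything else is shared. Each reactant is an allylsilane: C7 is a methylene carbon carrying the silyl group through Si2, C7 is singly bonded to C9, and C9 is double-bonded to C8, which also holds one hydrogen. In both members the Si2-C8 bond forms and the Si2-C7 bond breaks. C7-C9 rises to a double bond, and C9-C8 drops to a single bond. The varied group sits directly on C8, an atom that gains a bond, with C9 between it and C7, the atom that loses one. The trifluoromethyl group stands further off, across the ring. Each product has a vinyl group, made of C9 and C7 with a methylene end, on C8. As drawn, C8 is there a stereocentre, carrying hydrogen, the silyl group and the varied group.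

Two barriers that lie 1.0 kcal/mol or less apart count as too close to call; both media are asked on one set of geometries, optimised in the gas phase; both members' barriers are counted from the reactant at its lowest located minimum; the kind of energy and the level stay the same throughout: electronic energy, at B3LYP-D3(BJ)/def2-SVP.

The chloro member comes to a barrier of 52.1 kcal/mol in the gas phase, the 4-(trifluoromethyl)phenyl member to one of 47.5 kcal/mol; the 4-(trifluoromethyl)phenyl member's is the lower by 4.6 kcal/mol.

The barriers in a conductor-like polarizable continuum model of toluene are 51.8 kcal/mol for the chloro member and 46.9 kcal/mol for the 4-(trifluoromethyl)phenyl member; the gap is 4.9 kcal/mol, and the lower barrier is the 4-(trifluoromethyl)phenyl member's.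

The barriers move by -0.3 kcal/mol for the chloro member and by -0.6 kcal/mol for the 4-(trifluoromethyl)phenyl member between the gas phase and the conductor-like model of toluene; the gap between the two, counted as the 4-(trifluoromethyl)phenyl member's barrier less the chloro member's, changes from -4.6 kcal/mol to -4.9 kcal/mol, by 0.3 kcal/mol.

Across 245 counted pairs of 186 reactions in this class, a gap moves by 0.2 kcal/mol in the median where a barrier moves by 0.6 kcal/mol (sizes alone), and by 0.5 kcal/mol or less in eight pairs of ten; 158 of the pairs have a gap that is called in the gas phase: in the conductor-like model of toluene the order is kept in 154 of these, turned round in none and too close to call in 4; the count holds this pair too.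

Should a further pair of this class come up, the gap in the gas phase stands for the gap in the conductor-like model of toluene, give or take 0.5 kcal/mol in eight cases of ten; against a gap's 0.2 kcal/mol, a barrier's own median move is 0.6 kcal/mol: twice as much or more; what is counted is how the change of medium carries through a pair, not the error of the continuum model.

With 0.3 kcal/mol, the move of this pair's gap lies within the 0.5 kcal/mol that eight of ten keep; the order of the two holds, with the 4-(trifluoromethyl)phenyl member the lower in the gas phase as in the conductor-like model of toluene.

How often such an estimate holds was counted on some computed cases of the class; for further cases it may hold less often.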